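What sits on the reacting atoms of `C[C:4]#[N+:6][S-:9].CS[CH:2]=[CH2:1]>>CS[C@H:2]1[C:4](C)=[N:6][S:9][CH2:1]1`? In `C[C:4]#[N+:6][S-:9]`, a methyl group stands on C4, and C4 is triply bonded to N6. N6 carries S9 at the end of this three-atom chain. As drawn, N6 bears a formal positive charge and S9 a formal negative one, and S9 has no other substituent. In the alkene `[CH2:1]=[CH:2]SC`, C2 carries one hydrogen and a methylthio group, and C1 is a plain methylene end.

Which atoms end up joined? The product `CS[C@@H:2]1[CH2:1][S:9][N:6]=[C:4]1C` tells by its connections: C2 is now bonded to C4, and C1 is bonded to S9. The carbon with the methylthio group therefore stands next to the carbon with the methyl group, and the methylene carbon is attached to the sulfur of the chain.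

What does the product look like? Walking from C2 to C4, on to N6 and S9, then to C1 and back to C2 traces a five-membered ring of three carbons, one nitrogen and one sulfur. The methyl group stays on C4 and the methylthio group stays on C2, both outside the ring. The sulfur of the methylthio group keeps both of its bonds as drawn. C2 is a stereocentre in the product as drawn, with hydrogen, sulfur, C1 and C4 around it.

What has to change in the bonds? Two bonds form in the same step, C4-C2 and S9-C1. The C2-C1 bond drops to a single bond. C4-N6 is drawn triple in the chain and double in the ring. The product as drawn carries no formal charges.

How high is the saddle point between these structures?

Each number in a solvent rests on single points at the gas-phase geometries, in electronic energy at B3LYP-D3(BJ)/def2-SVP, and is set against the gas phase; the barrier is counted from the complex of the two partners; up to 0.5 kcal/mol counts as about the same. The calculation gives this step a barrier of 15.1 kcal/mol in the gas phase.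

In acetonitrile the conductor-like model raises the barrier by 1.7 kcal/mol and SMD raises it by 1.8 kcal/mol. In toluene the conductor-like model raises the barrier by 0.9 kcal/mol and SMD raises it by 1.1 kcal/mol. In the conductor-like model the barrier comes out 0.8 kcal/mol higher in acetonitrile than in toluene.

By charge is meant the IAO charge. The labelled atoms are, as drawn, C1 and C2 of the alkene and C4, N6 and S9 of the chain, and the bonds that change at them are C4-C2 and S9-C1, which form, C4-N6, drawn triple and then double, and C2-C1, drawn double and then single. The labelled atoms bear about as much charge, whatever its sign, at the transition state as at the reactant end of the path. In every 100 steps computed alike whose labelled atoms bear about as much charge, signs aside, at the transition state, acetonitrile in the conductor-like model lowers the barrier in 47, raises it in 18 and leaves it about the same in 35: this step belongs to the 18 with the higher barrier; in SMD acetonitrile raises this step's barrier.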